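`C[N+:1](C)(C)[N-:2][C:4](=[O:5])[CH2:7]c1cccnc1`

A: One position varies in this series: the group on C7. Seven groups are tried there: 3-pyridyl, ethoxycarbonyl, 2-fluorophenyl, (methoxycarbonyl)methyl, acetoxymethyl, 1,3-dioxolan-2-yl and dimethylcarbamoyl.

B: What reaction do they all share? Draw me one.

A: Take the 3-pyridyl member: `C[N+:1](C)(C)[N-:2][C:4](=[O:5])[CH2:7]c1cccnc1>>C[N:1](C)C.c1cncc([CH2:7][N:2]=[C:4]=[O:5])c1`.

B: Read the left side for me.

A: N1 bears three methyl groups and a formal positive charge. N2 is bonded to it and bears a formal negative charge. N2 is also bonded to the carbonyl carbon C4, and C4 to the methylene carbon C7, which holds the varied group.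

B: And the right side?

A: Two molecules: the neutral amine that holds N1, and a chain in which C7 is bonded to N2 and N2 to C4. So C7-N2 forms, C7-C4 breaks and N2-N1 breaks, in every member. C4-N2 rises to a double bond.

B: How do the seven groups differ at C7, then?

A: The 3-pyridyl and 2-fluorophenyl members attach a ring of alternating double bonds to C7, with a ring nitrogen in one and a fluorine beside the point of attachment in the other. The 1,3-dioxolan-2-yl member attaches a saturated ring through the carbon that bears both ring oxygens. The ethoxycarbonyl and dimethylcarbamoyl members put a carbonyl carbon directly on C7. The (methoxycarbonyl)methyl and acetoxymethyl members put a methylene between C7 and an ester group, joined through carbon in (methoxycarbonyl)methyl and through oxygen in acetoxymethyl.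

B: How high is the climb for each?

A: First the convention: unless something else is named, an energy here is an electronic energy at ωB97M-V/def2-TZVP on geometries from B3LYP-D3(BJ)/def2-SVP in the gas phase and a barrier is counted from the reactant at its lowest located minimum. In the calculation, in rising order of the barrier in electronic energy above the reactant at its lowest located minimum at ωB97M-V/def2-TZVP//B3LYP-D3(BJ)/def2-SVP in the gas phase: the 2-fluorophenyl member, 36.9 kcal/mol, and the 3-pyridyl member, 37.5 kcal/mol, about the same; the 1,3-dioxolan-2-yl member, 39.5 kcal/mol, and the dimethylcarbamoyl member, 40.0 kcal/mol, and the acetoxymethyl member, 40.2 kcal/mol, and the (methoxycarbonyl)methyl member, 40.3 kcal/mol, and the ethoxycarbonyl member, 40.3 kcal/mol, about the same.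

B: How wide is that spread?

A: The calculation finds a range of 3.4 kcal/mol between the lowest and the highest value of the barrier in electronic energy above the reactant at its lowest located minimum at ωB97M-V/def2-TZVP//B3LYP-D3(BJ)/def2-SVP in the gas phase in the series.

B: Where on the path does the saddle point stand?

A: The transition state is central in all seven members.

B: How far has each bond come? Take the 2-fluorophenyl member, and tell me which of the two breaking bonds has moved further.

A: The bond orders are of Wiberg's kind, in the IAO basis, at B3LYP-D3(BJ)/def2-SVP. C7-C4 has made 52% of its change in bond order at the transition state of the 2-fluorophenyl member, and N2-N1 has made 74% of its change in bond order. For the new bond, C7-N2 has made 29% of its change in bond order. The optimised structure has lengths of 1.84 Å for C7-C4 and 2.20 Å for N2-N1.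

B: And the ethoxycarbonyl member, with its carbonyl carbon on C7?

A: At the transition state of the ethoxycarbonyl member, C7-C4 is less advanced than N2-N1, and on average the three forming and breaking bonds stand at 54% of their change in bond order at the transition state of the ethoxycarbonyl member. Its saddle point has lengths of 1.85 Å for C7-C4 and 2.20 Å for N2-N1, with a synchronicity of 0.81 at the transition state of the ethoxycarbonyl member.

B: What about the saturated ring with its two oxygens?

A: The 1,3-dioxolan-2-yl member has lengths of 1.78 Å for C7-C4 and 2.26 Å for N2-N1 at the transition state of the 1,3-dioxolan-2-yl member. In that structure, N2-N1 is further along than C7-C4 at the transition state of the 1,3-dioxolan-2-yl member.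

B: Now the reaction energies. How do the members line up?

A: As computed, in rising order of the reaction energy in electronic energy between the separate, relaxed molecules of the two sides at ωB97M-V/def2-TZVP//B3LYP-D3(BJ)/def2-SVP in the gas phase: the 1,3-dioxolan-2-yl member, -16.1 kcal/mol; the ethoxycarbonyl member, -14.3 kcal/mol, and the dimethylcarbamoyl member, -14.2 kcal/mol, about the same; the 2-fluorophenyl member, -12.9 kcal/mol, and the (methoxycarbonyl)methyl member, -12.8 kcal/mol, and the acetoxymethyl member, -12.5 kcal/mol, about the same; the 3-pyridyl member, -11.3 kcal/mol.

B: Does the reaction energy go along with the barrier here?

A: Among the seven members, in every pair that differs in both, the lower barrier in electronic energy above the reactant at its lowest located minimum at ωB97M-V/def2-TZVP//B3LYP-D3(BJ)/def2-SVP in the gas phase goes with the higher reaction energy between the separate, relaxed molecules of the two sides; in two further pairs the barrier differs though the reaction energy does not.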